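Look at the board with me, class: `CC[C:2]#[CH:3].C[CH:5](C)[CH:1]=O>>CC/[C:2](=[CH:3]/[CH:1]=O)[CH:5](C)C`. The forecaster thought of this as a formal insertion of the alkyne into a carbon-carbon single bond of the aldehyde.

What can you read off the drawing alone? C5 is the isopropyl carbon and C1 is the formyl carbon, and the two are joined in the aldehyde. C2 carries the ethyl group and C3 is the terminal carbon of the alkyne. C5-C1 breaks, C5-C2 forms, C1-C3 forms, and C2-C3 drops to a double bond. In the product, C2 carries the ethyl group and the isopropyl group, and C3 carries its hydrogen and the formyl group.

Now, how would you reason with nothing else in hand? The forecaster pictured a four-membered ring of C5, C1, C3 and C2 at the transition state. It reasoned that all four atoms would change partners at once. The forecaster argued that such a four-centre exchange should be orbitally awkward for a thermal process. It expected that awkwardness to set the height of the barrier. The forecaster reasoned that the step should release energy overall, since one sigma bond and one pi bond would give way to two sigma bonds. It reasoned that the isopropyl and formyl groups would help only a little.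

And the saddle point itself? The forecaster expected the breaking C5-C1 bond to be long but not gone. It expected the forming C5-C2 bond to be still rather long. The forecaster concluded that a step releasing energy through so awkward an arrangement should have a central transition state. It guessed a figure for the barrier and for each of those two lengths.

The calculation takes over now. Partner A is `C[CH:5](C)[CH:1]=O`, which bears C1 and C5, and partner B is `[CH:3]#[C:2]CC`, which bears C2 and C3. One convention comes with the energies: barriers are counted from the complex of the two partners; unless something else is named they are given in electronic energy, in the gas phase, at B3LYP-D3(BJ)/def2-SVP.

What does it cost to bend the two molecules into their transition-state shapes? The electronic distortion energy of partner A at B3LYP-D3(BJ)/def2-SVP in the gas phase, 61.5 kcal/mol, is larger than that of partner B, 15.9 kcal/mol. So how high is the climb from the complex? The climb comes out as a 67.2 kcal/mol barrier in electronic energy above the complex of the two partners at B3LYP-D3(BJ)/def2-SVP in the gas phase. The blind forecast of 68.0 kcal/mol for the barrier in electronic energy above the complex of the two partners at B3LYP-D3(BJ)/def2-SVP in the gas phase came out 0.8 kcal/mol too high, which counts as a hit. And the overall energy balance? Next comes a reaction energy of -39.6 kcal/mol in electronic energy between the minima at the two ends of the path at B3LYP-D3(BJ)/def2-SVP in the gas phase.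

Now to the saddle point itself, which shows a single imaginary frequency of 729i cm-1. Start with the bond that breaks: the aldehyde begins with C5-C1 at 1.52 Å at the reactant end of the path, and the optimised transition state has C5-C1 at 1.96 Å at the transition state. The forecast of 2.15 Å for C5-C1 came out 0.19 Å too long. How much of the imaginary mode sits in this bond? Of the stretching of the three forming and breaking bonds in the imaginary mode, C5-C1 makes up 75%.

Turn to the new bond at the isopropyl carbon. It settles at C5-C2 at 1.52 Å at the product end of the path, and the transition state has C5-C2 at 2.42 Å at the transition state. The forecast of 2.20 Å for C5-C2 came out 0.22 Å too short.

What of the other new bond? C1-C3 at the transition state, 1.59 Å, is shorter than C5-C2, 2.42 Å. The path then carries it to C1-C3 at 1.47 Å at the product end of the path.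

How far has each bond come? For that you need one more convention: the charges are IAO charges and the bond orders are of Wiberg's kind, in the IAO basis. C1-C3 stands at 69% of its change in bond order at the transition state, and C5-C2 stands at 21% of its change in bond order. C5-C1 stands at 46% of its change in bond order. Along the path C5-C2 lags behind C1-C3, and along the path the bonds change in one stage.

Which way does charge move between the partners? Partner B has given up 0.22 e of charge at the transition state, and partner A has taken up 0.22 e of charge at the transition state. On the orbital side, the gap from the HOMO of partner B to the LUMO of partner A, 6.5 eV, is smaller than the gap from the HOMO of partner A to the LUMO of partner B, 8.0 eV.

What look does all of this give the transition state? The three forming and breaking bonds have made 45% of their change in bond order on average at the transition state. The blind forecast that the transition state would be central holds: the transition state is central.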